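I read the drawing before anything else. The reactant is `C#[C:6][CH2:9][C:5](C)(C)[OH:3]`. C5 is a carbon with two methyl groups and the hydroxyl oxygen O3. Next to it sits the methylene C9. C9 is bonded to C6, the inner carbon of a terminal alkyne. The products are `C[C:5](C)=[CH2:9]` and `C#[C:6][OH:3]`.

Now I list what has to change. In the products O3 sits on C6, so O3-C6 forms. C5-O3 breaks. C9-C6 breaks. C5-C9 rises to a double bond. The hydrogen on O3 stays on O3. The four atoms O3, C5, C9 and C6 make a ring of four at the saddle point. I commit to that: a four-centre exchange, one molecule on the left, two on the right.

What would one say from the structures alone? The forecaster reasoned that the two methyl groups on C5 would let that carbon take on cationic character as its bond to oxygen stretches. It reasoned that the alkyne carbon would have to bend and rehybridise to take the oxygen, and that the new bond would therefore be long at the saddle point. The forecaster concluded that the breaking carbon-oxygen bond should be the more advanced of the two. For the barrier, the forecaster argued that a ring of four would overlap poorly, and that an unstable product would keep the climb high.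

Now the geometry. The calculation gives the saddle point lengths of 1.50 Å for O3-C6 and 1.56 Å for C9-C6 and 1.91 Å for C5-O3 at the transition state. On the new bond to oxygen: the forecast of 2.12 Å for O3-C6 was 0.62 Å too long. On the old bond to oxygen: the forecast of 2.05 Å for C5-O3 was 0.14 Å too long, which counts as a hit.

Lengths alone do not tell me how far each bond has come. I need bond orders, and a word on what they are: the bond orders are of Wiberg's kind, in the IAO basis and the charges are IAO charges, at B3LYP-D3(BJ)/def2-SVP on the data set's geometries. On the new bond the calculation gives this share: O3-C6 has made 66% of its change in bond order at the transition state. For the old carbon-oxygen bond, C5-O3 has made 56% of its change in bond order. For the carbon-carbon bond, C9-C6 has made 17% of its change in bond order. I set the two breaking bonds side by side: the bond order of C5-O3 at the transition state, 0.42, is smaller than that of C9-C6, 0.88. In terms of progress, at the transition state, C5-O3 is further along than C9-C6, and at the transition state, C9-C6 is less advanced than O3-C6. On the two bonds at oxygen: the blind forecast that C5-O3 would be further along than O3-C6 at the transition state has the numbers leaning against it: they put O3-C6 ahead, though not by enough on every measure for a firm call.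

Does C5 carry positive charge there? The calculation finds a charge of 0.24 e on C5 at the transition state and a charge of -0.44 e on O3.

Where does the saddle point stand between the two sides? According to the calculation, the saddle point is central, with a synchronicity of 0.69 at the transition state.

Only now the energies. The convention comes before any of them: barriers are counted from the reactant as the data set optimised it on its own; unless something else is named they are given in electronic energy, in the gas phase, at B3LYP-D3/TZVP. The RGD1 data set reports no path followed from this saddle point at a DFT level; it assigned the saddle point to this reaction with a trained classifier; the energies, at B3LYP-D3/TZVP, are the set's own, and the bond orders and charges are ours, at B3LYP-D3(BJ)/def2-SVP on the set's geometries. How high is the climb? The calculation gives a 74.9 kcal/mol barrier in electronic energy at B3LYP-D3/TZVP in the gas phase (above the reactant as the data set optimised it on its own). On that height: the blind forecast of 58.0 kcal/mol for the barrier in electronic energy at B3LYP-D3/TZVP in the gas phase (above the reactant as the data set optimised it on its own) was 16.9 kcal/mol too low. How do the two sides compare? The calculation gives a reaction energy in electronic energy at B3LYP-D3/TZVP in the gas phase (between the molecules of the two sides, each as the data set optimised it on its own) that comes to 32.1 kcal/mol. For the way back, the calculation gives a 42.8 kcal/mol reverse barrier in electronic energy at B3LYP-D3/TZVP in the gas phase (above the separate products, each as the data set optimised it on its own).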